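How high is the barrier when this ring starts to move? The drawing comes first, and the energies come at the end.

`O=C1Nc2ccccc2[C@H](c2ccccc2)[N:4]1[CH:7]1[CH2:2][CH2:5][NH:6][CH2:3][CH2:8]1`

Reading it from the left, a benzene ring is fused to a six-membered cyclic urea. The carbonyl carbon of that urea is bonded to N4 and to a second ring nitrogen, which carries a hydrogen and is attached to the benzene ring. N4 is also bonded to a stereogenic carbon, which holds a phenyl group and a hydrogen and is attached to the fused benzene ring. The third bond of N4 goes to C7, and that is where the moving part begins.

No bond forms or breaks: this is a piperidine ring moving out of its chair.

The ring runs through C7, C2, C5, N6, C3 and C8, then closes through C8-C7. C7 and N6 face each other across it, with C2-C5 along one side and C8-C3 along the other. N6 carries only H6 beyond its ring bonds, while C7 carries one hydrogen and N4. Beside C7, then, sit the carbonyl group on one flank of N4 and the phenyl-bearing carbon on the other.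

Both energies and geometries were computed with a neural network potential named OrbMol v2.

The drawing leaves several things open. Which way do H6 and N4 point at the start? What shape does the ring reach at the end of this step? How puckered is it at each point, and does the geometry at N6 change along the way?

In the chair, H6 on N6 is axial and N4 on C7 is axial. A chair stands at the start and a twist-boat at the end. In the chair the total pucker of the ring is 0.49 Å, at the transition state 0.55 Å, in the twist-boat 0.76 Å. The angle sum at N6 goes from about 330° in the chair to 330° in the transition state and to about 335° in the twist-boat.

Now for the energies.

The measure is gas-phase electronic energy, from the starting minimum.

The path from the chair passes over a saddle point 8.0 kcal/mol above the start.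

The path started from one initial conformer.

The second minimum sits 2.8 kcal/mol above the first. That leaves a barrier of 5.2 kcal/mol for the way back.

The potential approximates ωB97M-V in def2-TZVPD.

Whether this chair is the lower of the two was not computed.

The step stops short of the other chair, which was not calculated.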